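The exam question asks for a walk through this step, from the drawn structures to its barrier and its end: `O=[C:3]=[C:9](F)F.CC[C:2]#[C:5]OC(C)=O>>CC[C:2]1=[C:5](OC(C)=O)[C:3](=O)[C:9]1(F)F`. At the transition state, which of the two new carbon-carbon bonds is the shorter one?

The step drawn here, read from left to right, is a [2+2] cycloaddition of a ketene with an alkyne to a cyclobutenone.

To read the drawing: partner A is `O=[C:3]=[C:9](F)F`, which bears C3 and C9, and partner B is `CC[C:2]#[C:5]OC(C)=O`, which bears C2 and C5. In partner A, C9 bears two fluorine atoms and C3 bears a doubly bonded oxygen. In partner B, C2 bears an ethyl group and C5 bears the oxygen of an ester group. Two bonds form, C9-C2 and C3-C5. C9-C3 is drawn double on the left and single on the right, while C5-C2 is drawn triple on the left and double on the right. The product holds a four-membered ring, with the ethyl group, the ester group, the two fluorine atoms and the ketone oxygen all still in place. The drawing leaves several things open. Do the two new bonds grow at one pace? Which partner gives electrons? What does it cost to bend each partner into shape, and how high is the climb?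

Start with the geometry of the saddle point, which has 2.85 Å for C9-C2 and 2.03 Å for C3-C5 at the transition state. That answers the opening question. For what comes next, the charges are IAO charges and the bond orders are of Wiberg's kind, in the IAO basis, at B3LYP-D3(BJ)/def2-SVP.

How far has each new bond come? The bond order of C9-C2 at the transition state, 0.06, is smaller than that of C3-C5, 0.29. Put as progress, C9-C2 has made 6% of its change in bond order at the transition state, and C3-C5 has made 28% of its change in bond order. At the transition state, C9-C2 is less advanced than C3-C5.

What motion carries the system across? The optimised structure has a single imaginary frequency of 285i cm-1. In that mode, of the stretching of the two forming bonds in the imaginary mode, C9-C2 makes up 3%, and of the stretching of the two forming bonds in the imaginary mode, C3-C5 makes up 97%.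

Where on the path does this point lie? The saddle point is early: the two forming bonds have made 17% of their change in bond order on average at the transition state.

Now the direction of electron flow between the two molecules. Partner B has given up 0.22 e of charge at the transition state, and partner A has taken up 0.22 e of charge at the transition state. At one reacting atom of partner B, the path starts with C2 with a charge of -0.10 e at the reactant end of the path, and the saddle point has C2 with a charge of 0.01 e at the transition state.

The remaining questions concern energy. For these, here the level is ωB97M-V/def2-TZVP//B3LYP-D3(BJ)/def2-SVP in the gas phase, energies are told in electronic energy and a barrier is measured from the separated molecules, save where something else is named.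

What does the bending cost each partner? The electronic distortion energy of partner A at B3LYP-D3(BJ)/def2-SVP in the gas phase, 11.7 kcal/mol, is larger than that of partner B, 3.6 kcal/mol. Against that cost stands an electronic interaction energy of -15.2 kcal/mol between the two distorted partners at the transition state at B3LYP-D3(BJ)/def2-SVP in the gas phase.

How high is the climb? The calculation gives a barrier of 4.2 kcal/mol at ωB97M-V/def2-TZVP//B3LYP-D3(BJ)/def2-SVP in the gas phase, in electronic energy, above the separated molecules.

Where does the step end, once the ring is closed? It ends with a reaction energy of -86.1 kcal/mol at ωB97M-V/def2-TZVP//B3LYP-D3(BJ)/def2-SVP in the gas phase, in electronic energy, between the separate, relaxed molecules of the two sides.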